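Which bonds does the step `C/[N:2]=[N+:6](\C)[N-:5]C(=O)C(F)(F)F.C/[CH:3]=[CH:9]/OC(F)(F)F>>C[N:2]1[N:6](C)[N:5](C(=O)C(F)(F)F)[C@H:9](OC(F)(F)F)[C@H:3]1C` make and break, and what stands at its reacting atoms? As drawn, from left to right, this step is a 1,3-dipolar cycloaddition of an azimine to an alkene. Two bonds form, N2-C3 and N5-C9, and none breaks as drawn; N2-N6 drops to a single bond, and C3-C9 drops to a single bond. The molecule on the left of the pair is an open chain of three nitrogens, N2, N6 and N5. N2 carries a methyl group and is double-bonded to N6. N6 carries a second methyl group and the formal positive charge. N5 carries the formal negative charge and a trifluoroacetyl group, bonded through its carbonyl carbon. The partner is an alkene drawn trans, with C3 and C9 as its two doubly bonded carbons. C3 bears a methyl group and one hydrogen. C9 bears one hydrogen and a trifluoromethoxy group, attached through its oxygen. The right-hand side is a single neutral molecule built on a saturated five-membered ring of three nitrogens and two carbons. Its ring runs N2, N6, N5, C9, C3 and closes back on N2, and neither N5 nor N6 carries a formal charge there. C3 bears the methyl group and C9 the trifluoromethoxy group, and both carbons are drawn as stereocentres with one hydrogen each. A reaction energy is the difference between the separate, relaxed molecules of the two sides; the two levels differ in how the energy is computed, not in the structures: the geometries are those of B3LYP-D3(BJ)/def2-SVP; the energies are electronic, in the gas phase. This step's reaction energy reads -43.4 kcal/mol at M06-2X/def2-TZVP and -46.5 kcal/mol at ωB97M-V/def2-TZVP, a shift of -3.1 kcal/mol. Within the class, over 232 counted steps, the shift has its median at -2.1 kcal/mol; -2.6 kcal/mol to -1.2 kcal/mol holds eight of ten; among those counted, this step lies under that span. For a further step of this class, the estimate of the reaction energy at ωB97M-V/def2-TZVP is the value at M06-2X/def2-TZVP less 2.1 kcal/mol, allowing 0.9 kcal/mol (how far that span reaches from its median); the margin tells how well the one level can stand in for the other in this class, not how accurate either is. On this step: -43.4 kcal/mol less 2.1 kcal/mol gives -45.5 kcal/mol; the calculation at ωB97M-V/def2-TZVP has -46.5 kcal/mol, 1.0 kcal/mol away, outside the margin.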